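`COC(=O)c1ccc([C@:8]2(C(F)(F)F)[CH2:2][C:7](=O)[O:3]2)cc1>>COC(=O)c1ccc([C:8](C(F)(F)F)=[O:3])cc1.O=[C:7]=[CH2:2]`

`CC(=O)OC[C@:8]1(C(F)(F)F)[CH2:2][C:7](=O)[O:3]1>>CC(=O)OC[C:8](C(F)(F)F)=[O:3].O=[C:7]=[CH2:2]`

One class holds both reactions shown: taken from left to right as drawn, either one is a [2+2] cycloreversion of a beta-lactone to a ketene and a carbonyl compound.

Both reactions start from a single molecule with a four-membered lactone ring that carries a trifluoromethyl group. The ring atoms are the substituted carbon C8, the methylene carbon C2, the carbonyl carbon C7 and the oxygen O3, with O3 bonded to both C7 and C8. Each right-hand side holds two molecules: ketene, built from C2, C7 and the carbonyl oxygen of C7, and a trifluoromethyl ketone, with C8 as its carbonyl carbon and O3 as its carbonyl oxygen. Two ring bonds are gone on the right-hand side: C2-C8 breaks and O3-C7 breaks. The two remaining ring bonds change as drawn: C2-C7 rises to a double bond, and C8-O3 rises to a double bond. The one group changed is the remaining substituent on C8. In the 4-(methoxycarbonyl)phenyl member it is a benzene ring bonded to C8 through one ring carbon, with a methyl ester on the opposite ring carbon. In the acetoxymethyl member it is a methylene carbon bonded to C8 and bearing an acetate oxygen. On both sides of each reaction this group stands directly on C8, an atom whose bonds change: on the left-hand side C8 is a ring atom, and on the right-hand side it is the ketone carbon.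

The four reaction energies are electronic energies, computed for the gas phase; one definition serves both members: right-hand side less left-hand side, taken between the separate, relaxed molecules of the two sides; the four numbers rest on the structures optimised at B3LYP-D3(BJ)/def2-SVP; lower means more negative or less positive, and a lower member is named only where the two differ by more than 1.0 kcal/mol. For the reaction energy at B3LYP/def2-SVP the calculation returns 25.8 kcal/mol for the 4-(methoxycarbonyl)phenyl member and 31.4 kcal/mol for the acetoxymethyl member, so that the 4-(methoxycarbonyl)phenyl member lies 5.6 kcal/mol lower. At B3LYP-D3(BJ)/def2-SVP the 4-(methoxycarbonyl)phenyl member shows a reaction energy of 31.3 kcal/mol, the acetoxymethyl member one of 36.4 kcal/mol, so that the 4-(methoxycarbonyl)phenyl member lies 5.1 kcal/mol lower. Subtracting the 4-(methoxycarbonyl)phenyl member's reaction energy from the acetoxymethyl member's gives the energy of a formal exchange: the acetoxymethyl member's reaction forwards, the 4-(methoxycarbonyl)phenyl member's backwards. The 4-(methoxycarbonyl)phenyl member's reaction energy shifts by +5.5 kcal/mol between B3LYP/def2-SVP and B3LYP-D3(BJ)/def2-SVP; the acetoxymethyl member's shifts by +5.0 kcal/mol; with its sign, the difference is +5.6 kcal/mol before and +5.1 kcal/mol after the change, 0.5 kcal/mol apart. For 170 counted pairs from 138 reactions of the class, the median sizes are 5.2 kcal/mol for the shift of a reaction energy and 0.4 kcal/mol for the change of a difference; in eight pairs out of ten the change stays at 0.7 kcal/mol or less; a lower member is named at B3LYP/def2-SVP in 134 pairs; at B3LYP-D3(BJ)/def2-SVP that member stays lower in 130, gives way in none, and the call is too close in 4; this pair is one of the pairs counted for the class. For a pair of the class that was not counted, take the difference as it stands at B3LYP/def2-SVP and use that value at B3LYP-D3(BJ)/def2-SVP: eight pairs out of ten stay within 0.7 kcal/mol; of the 134 ranked pairs the ranking survives in 130; single reaction energies are shifted at least twice as much, 5.2 kcal/mol against 0.4 kcal/mol in the median; agreement between the two settings is counted; the accuracy of either level is a separate matter. Carried over unchanged, this pair's difference would be off by 0.5 kcal/mol, within the 0.7 kcal/mol allowed; the ranking is the same both times: the 4-(methoxycarbonyl)phenyl member lies lower at B3LYP/def2-SVP and at B3LYP-D3(BJ)/def2-SVP.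

How often such an estimate holds was counted on some computed cases of the class; for further cases it may hold less often.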